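How high is the barrier of this step, and what does that number depend on?

The reaction is `CS(=O)(=O)/[CH:9]=[CH:2]/[CH:7]=[CH2:6].N#C[C:3](C#N)=[CH2:4]>>CS(=O)(=O)[C@@H:9]1[CH:2]=[CH:7][CH2:6][C:3](C#N)(C#N)[CH2:4]1`. A methylsulfonyl group sits on C9, at one end of the chain C9, C2, C7, C6, and C6 at the other end is a methylene end. Two cyano groups sit on C3 of the alkene, and C4 is a methylene end. C6-C3 and C9-C4 form as new bonds. C7-C2 rises to a double bond, while C6-C7, C2-C9 and C3-C4 each drop to a single bond. The product holds a six-membered ring.

As drawn, from left to right, this step is a Diels-Alder reaction.

The forecaster reasoned that both partners were electron-poor, so the flow of density from diene to alkene should be weaker than for a plain hydrocarbon diene. The barrier should then exceed that of an electron-rich diene with the same alkene. The forecaster thought that the two cyano groups would stabilise negative character on C3. Lost conjugation between the sulfonyl group and the diene should add to the climb. For the reaction energy, the forecaster reasoned that new sigma bonds in place of pi bonds would release energy. It expected lost conjugation in both partners to offset part of that.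

The setting, unless another is named: electronic energy, ωB97M-V/def2-TZVP//B3LYP-D3(BJ)/def2-SVP, the gas phase, with a barrier measured from the separated molecules.

The calculation finds a barrier of 15.0 kcal/mol above the separated molecules, in electronic energy at ωB97M-V/def2-TZVP//B3LYP-D3(BJ)/def2-SVP in the gas phase.

The blind forecast of 20.0 kcal/mol for the barrier in electronic energy above the separated molecules at ωB97M-V/def2-TZVP//B3LYP-D3(BJ)/def2-SVP in the gas phase lies 5.0 kcal/mol over the calculated value.

That figure is only the first kind of energy. With the zero-point term, the saddle point stands at a barrier of 16.5 kcal/mol above the separated molecules, in electronic energy with zero-point energy at ωB97M-V/def2-TZVP//B3LYP-D3(BJ)/def2-SVP in the gas phase. Enthalpy shows a barrier of 15.9 kcal/mol above the separated molecules, in enthalpy at ωB97M-V/def2-TZVP//B3LYP-D3(BJ)/def2-SVP in the gas phase.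

The free energy of activation is the difference in Gibbs free energy between the transition state and the separated reactants at a given temperature and standard state.

The harmonic treatment yields a barrier of 29.4 kcal/mol above the separated molecules, in free energy (harmonic, 1 atm) at ωB97M-V/def2-TZVP//B3LYP-D3(BJ)/def2-SVP in the gas phase. At the other standard state it yields a barrier of 27.5 kcal/mol above the separated molecules, in free energy (harmonic, 1 M) at ωB97M-V/def2-TZVP//B3LYP-D3(BJ)/def2-SVP in the gas phase. Low modes treated after Grimme give a barrier of 30.2 kcal/mol above the separated molecules, in free energy (low modes after Grimme, 1 atm) at ωB97M-V/def2-TZVP//B3LYP-D3(BJ)/def2-SVP in the gas phase. The same treatment at the other standard state gives a barrier of 28.3 kcal/mol above the separated molecules, in free energy (low modes after Grimme, 1 M) at ωB97M-V/def2-TZVP//B3LYP-D3(BJ)/def2-SVP in the gas phase.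

Next comes the level of theory, on unchanged geometries.

Level after level on the same structures (the saddle point and the minima on both sides, from B3LYP-D3(BJ)/def2-SVP), the barrier in electronic energy above the separated molecules in the gas phase reads 6.6 kcal/mol at B3LYP-D3(BJ)/def2-SVP, 10.8 kcal/mol at M06-2X/6-31G(d), 13.5 kcal/mol at ωB97X-D/6-311+G(d,p), 15.7 kcal/mol at ωB97X-D/def2-TZVP and 15.0 kcal/mol at ωB97M-V/def2-TZVP.

Three of the shifts follow. Set against B3LYP-D3(BJ)/def2-SVP, M06-2X/6-31G(d)//B3LYP-D3(BJ)/def2-SVP raises the barrier, counted from the separated molecules, by 4.2 kcal/mol; both barriers are in electronic energy in the gas phase. Next, set against B3LYP-D3(BJ)/def2-SVP, ωB97X-D/6-311+G(d,p)//B3LYP-D3(BJ)/def2-SVP raises the barrier, counted from the separated molecules, by 6.9 kcal/mol; both barriers are in electronic energy in the gas phase. Finally, set against B3LYP-D3(BJ)/def2-SVP, ωB97X-D/def2-TZVP//B3LYP-D3(BJ)/def2-SVP raises the barrier, counted from the separated molecules, by 9.1 kcal/mol; both barriers are in electronic energy in the gas phase.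

The step leads on to the product. The path ends with a reaction energy that comes to -26.7 kcal/mol between the minima at the two ends of the path, in electronic energy at B3LYP-D3(BJ)/def2-SVP in the gas phase. The same path carries a reaction energy that comes to -32.6 kcal/mol between the minima at the two ends of the path, in electronic energy at ωB97M-V/def2-TZVP//B3LYP-D3(BJ)/def2-SVP in the gas phase. The free molecules show a reaction energy that comes to -46.2 kcal/mol between the separate, relaxed molecules of the two sides, in electronic energy at ωB97M-V/def2-TZVP//B3LYP-D3(BJ)/def2-SVP in the gas phase. On the overall energy, the blind forecast of -38.0 kcal/mol for the reaction energy in electronic energy between the separate, relaxed molecules of the two sides at ωB97M-V/def2-TZVP//B3LYP-D3(BJ)/def2-SVP in the gas phase lies 8.2 kcal/mol over the calculated value.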